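The case is drawn as `CC1(C[Si](C)(C)C)C[C:9](=[O+:3][O-:5])C1>>C[Si](C)(C)C[C@]1(C)C[C@@:9]2(C1)[O:3][O:5]2`. The labelled atoms form a chain of C9, O3 and O5 on a cyclobutane, and the nearest groups are the two ring methylene groups on either side of C9. The step drawn here, read from left to right, is a closure of a carbonyl oxide to a dioxirane. The reactant on the left is an overall neutral molecule with separated formal charges: O3, the middle atom of the chain, carries the positive charge, and O5, its end, the negative one. C9 is joined to O3 by a double bond, and O5 has no bond to carbon. The ring carbon two bonds from C9 is quaternary and bears a methyl group and a trimethylsilylmethyl group. The product on the right is a neutral spiro compound, with no formal charge on O3 or O5. C9-O5 is the new bond, and it closes a three-membered ring of C9, O3 and O5. C9-O3 drops to a single bond. No pair of atoms bonded on the left stands apart on the right. C9 has three bonded neighbours on the left and four on the right, and it is the one atom shared by the three-membered ring and the four-membered ring. The level is B3LYP-D3(BJ)/def2-SVP in the gas phase, for geometries and harmonic frequencies too; for both reaction energies the reactant side's energy is taken off the product side's: a difference between the reactant and the product, each at its lowest located minimum; throughout this class one molecule becomes another. A correction of +0.8 kcal/mol leads from this step's reaction energy of -21.3 kcal/mol in electronic energy to -20.5 kcal/mol with zero-point energy. Zero-point energy is what vibrations hold even at absolute zero, and the correction is its change from the reactant side to the product side; the number of molecules stays the same, so no free motion is traded for vibration: the correction comes from vibrations that have grown stiffer or softer. Over all 17,607 computed steps in which one molecule becomes another, whatever their class, none larger than 26 non-hydrogen atoms, the corrections have their median at 0.0 kcal/mol; -0.9 kcal/mol to +1.9 kcal/mol holds four in five; for a step whose class is not counted, that gives the rule by the count of molecules: the electronic reaction energy as it stands, margin 1.9 kcal/mol. In this class by itself 32 steps are counted: a median correction of +0.6 kcal/mol, with four in five from +0.3 kcal/mol to +0.8 kcal/mol; this step's own correction lies at the upper end of that range. The class's rule gives a further step's reaction energy with zero-point energy as its electronic reaction energy plus 0.6 kcal/mol, and its margin is 0.3 kcal/mol, that range's farthest reach from its median, which covers at least four in five of the counted steps; such a margin covers the correction alone and says nothing of how accurate either reaction energy is. This step by the count of molecules: -21.3 kcal/mol unchanged, against -20.5 kcal/mol from the calculation, a gap of 0.8 kcal/mol, inside the count's margin of 1.9 kcal/mol. Worked with the class's median, -21.3 kcal/mol plus 0.6 kcal/mol comes to -20.7 kcal/mol, which lies 0.2 kcal/mol from the computed -20.5 kcal/mol, inside the class's margin of 0.3 kcal/mol; on this step the class's rule is the closer of the two.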